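The bonds to make and break are read off this drawing: `CC(=O)OC[C:7]1([Se@:3](C)=[O:9])CCC[CH2:1]1>>CC(=O)OC[C:7]1=[CH:1]CCC1.C[Se:3][OH:9]`. The step drawn here, read from left to right, is a selenoxide syn elimination. H1 passes from C1 to O9: H1-O9 forms and H1-C1 breaks. C7-Se3 breaks in the same step, and C1-C7 rises to a double bond. The reactant `CC(=O)OC[C:7]1([Se@:3](C)=[O:9])CCC[CH2:1]1` is built on a five-membered carbon ring. C7 is a ring atom with no hydrogen on it, and it bears two substituents: Se3 and a methylene group whose oxygen belongs to an acetate ester. Se3 is drawn as a stereocentre, with a methyl group and a double bond to O9 as its other partners. C1 is the ring neighbour of C7 that bears H1 and one further hydrogen. No atom in the drawing carries a formal charge. One product, `CC(=O)OC[C:7]1=[CH:1]CCC1`, is a cyclopentene with its double bond between C7 and C1, the ester side chain on C7 and a single hydrogen on C1. The other product, `C[Se:3][OH:9]`, is a selenenic acid, in which Se3 holds a methyl group and a single bond to O9, and O9 holds the former H1. The level is B3LYP-D3(BJ)/def2-SVP throughout, and the kind of energy is electronic; the geometries are those optimised in the gas phase, and a solvent model enters by single-point energies on them; the zero of every barrier is the reactant at its lowest located minimum. For this step the calculation gives a barrier of 16.6 kcal/mol in a conductor-like polarizable continuum model of acetonitrile and of 16.0 kcal/mol in the SMD (solvation model based on density) continuum model of acetonitrile; the shift with the change of model is -0.6 kcal/mol. With 148 steps of this class counted, the shift of the barrier has -0.4 kcal/mol as its median and -0.7 kcal/mol to -0.1 kcal/mol as the span of eight in ten; this step, itself counted, lies within that span. As for a further step of this class, the barrier in the conductor-like model of acetonitrile less 0.4 kcal/mol serves as the estimate of the one in the SMD model of acetonitrile; the margin on that is 0.3 kcal/mol, the span's greatest distance from the median; such a margin leaves each model's own error aside; at 0.3 kcal/mol the margin is over half of the median's 0.4 kcal/mol: the rule says which way the barrier shifts rather than how far. Worked through for this step, 16.6 kcal/mol less 0.4 kcal/mol equals 16.2 kcal/mol; the barrier computed in the SMD model of acetonitrile is 16.0 kcal/mol, and that leaves 0.2 kcal/mol, inside the margin; had nothing been taken off, 0.6 kcal/mol would lie between the two. On the same geometries the more reliable ωB97M-V/def2-TZVP puts this step's gas-phase barrier 8.5 kcal/mol higher than B3LYP-D3(BJ)/def2-SVP does.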